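The forecaster's first thought went to the four-membered ring of the lactone and to the two ring bonds that face each other across it. Here is the step it was looking at: `C[C:5]1(C)[C:1](=O)[O:3][C@@H:8]1C1CCC1>>C[C:5](C)=[C:1]=O.C1CC([CH:8]=[O:3])C1`. The step drawn here, read from left to right, is a [2+2] cycloreversion of a beta-lactone to a ketene and a carbonyl compound.

Read the ring round with me. C5 is joined to C1, C1 to O3, O3 to C8, and C8 back to C5. C5 carries two methyl groups, C1 carries the carbonyl oxygen, and C8 carries a hydrogen and the cyclobutyl group. You can see that C5-C8 and O3-C1 both break, leaving the ketene `CC(C)=C=O` and the aldehyde `O=CC1CCC1`.

How would you picture those two bonds going? The forecaster reasoned that they should not break in step. It argued that an aldehyde adding to a ketene should reach the central ketene carbon through its oxygen first. Run backwards, C5-C8 should then be stretched far while O3-C1 should still hang on. The forecaster mistakenly thought that the two methyl groups, which are in fact weak electron donors, should help C5 carry negative character; it also thought that the cyclobutyl group and O3 should steady positive character on C8.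

What about the position of the barrier top? The forecaster reasoned that ketene plus aldehyde should lie above the lactone. It concluded that the top of the climb should come late and should look like the separated fragments. And the height? The forecaster reasoned that the step has no helping nucleophile or acid to call on, and that the methyl groups should take something off the barrier by stabilising the ketene fragment.

Now turn to the calculation. What follows is electronic energy at ωB97M-V/def2-TZVP on geometries from B3LYP-D3(BJ)/def2-SVP in the gas phase wherever nothing else is named, with each barrier counted from the reactant at its lowest located minimum. The two sides of the step come out with a reaction energy of 37.0 kcal/mol in electronic energy between the separate, relaxed molecules of the two sides at ωB97M-V/def2-TZVP//B3LYP-D3(BJ)/def2-SVP in the gas phase.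

And the climb itself? You are looking at a 62.1 kcal/mol barrier in electronic energy above the reactant at its lowest located minimum at ωB97M-V/def2-TZVP//B3LYP-D3(BJ)/def2-SVP in the gas phase. The blind forecast of 47.0 kcal/mol for the barrier in electronic energy above the reactant at its lowest located minimum at ωB97M-V/def2-TZVP//B3LYP-D3(BJ)/def2-SVP in the gas phase lies 15.1 kcal/mol under the calculated value.

What motion carries the step across? The calculation finds a single imaginary frequency of 492i cm-1. Of the stretching of the two breaking bonds in the imaginary mode, O3-C1 makes up 78%.

Take the carbon-carbon bond next, with C5-C8 measuring 1.56 Å at the reactant end of the path, and then C5-C8 measuring 2.28 Å at the transition state. The forecast of 2.25 Å for C5-C8 is 0.03 Å shorter than the calculated value and counts as a hit.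

The ring carbon-oxygen bond comes next, with O3-C1 measuring 1.37 Å at the reactant end of the path, and then O3-C1 measuring 1.87 Å at the transition state. The forecast of 1.85 Å for O3-C1 is 0.02 Å shorter than the calculated value and counts as a hit.

How far have the bonds come? By bond order is meant the Wiberg bond order in the IAO basis, by charge the IAO charge, at B3LYP-D3(BJ)/def2-SVP. The two ring bonds that break stand at a bond order of 0.29 for C5-C8 at the transition state and a bond order of 0.37 for O3-C1. Their neighbours in the ring stand at a bond order of 1.35 for C5-C1 and a bond order of 1.37 for C8-O3. Along the path the bonds change in one stage.

How evenly do the two breaking bonds move? C5-C8 and O3-C1 are about equally far along at the transition state, with a synchronicity of 0.97 at the transition state. C5-C8 has made 69% of its change in bond order at the transition state, and O3-C1 has made 66% of its change in bond order. By this measure, the forecaster's guess that the two bonds would break out of step does not hold. For the pair, the two breaking bonds have made 67% of their change in bond order on average.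

Where on the path does that put the top of the climb? The blind forecast that the transition state would be late holds: this is a late transition state.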